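`CC(C)[C@H:6]1[CH:3]=[C:7](C(F)(F)F)[O:4]1`

Which bonds have to be made and broken among C3, C6, C7 and O4 in `CC(C)[C@H:6]1[CH:3]=[C:7](C(F)(F)F)[O:4]1>>CC(C)/[CH:6]=[CH:3]/[C:7](C(F)(F)F)=[O:4]`? As drawn, from left to right, this step is a four-electron ring opening of a 2H-oxete. What do you lose? O4-C6 breaks, and that is the one link between two atoms that goes. What do you gain? No pair of atoms becomes bonded that was unbonded on the left; what is new on the right are second bonds. C3-C6 rises to a double bond, and O4-C7 rises to a double bond, while C7-C3 drops to a single bond. Now look at the molecule on the left. You have a four-membered ring holding one oxygen atom. What sits on its atoms? C6 carries an isopropyl group and a hydrogen, and the drawing gives it a defined configuration. C3 carries a hydrogen. C7 carries a trifluoromethyl group. And the molecule on the right? It is an open-chain enone, with O4 as the ketone oxygen on C7. How is its alkene drawn? As the E isomer, with the isopropyl group on C6 trans to C7. Each reaction energy is taken between the reactant and the product, each at its lowest located minimum; all energies are electronic energies in the gas phase; one set of geometries, optimised at B3LYP-D3(BJ)/def2-SVP, serves both levels. For this step the calculation gives a reaction energy of -27.2 kcal/mol at B3LYP-D3(BJ)/def2-SVP and of -28.2 kcal/mol at B3LYP-D3(BJ)/def2-TZVP; the shift is -1.0 kcal/mol. Among the 319 steps counted for this class, shifts run from -1.8 kcal/mol to -0.1 kcal/mol in eight cases of ten, with a median of -0.9 kcal/mol; this step, one of those counted, lies inside that span. As to a further step of the class, the class's rule gives its reaction energy at B3LYP-D3(BJ)/def2-TZVP as the one at B3LYP-D3(BJ)/def2-SVP less 0.9 kcal/mol, give or take 0.9 kcal/mol (how far the span above reaches from its median); the margin is on the shift between the two levels alone, not on how accurate either level is. This step by the rule: -27.2 kcal/mol less 0.9 kcal/mol comes to -28.1 kcal/mol; the calculation at B3LYP-D3(BJ)/def2-TZVP has -28.2 kcal/mol; the difference, 0.1 kcal/mol, is inside the margin.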